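Look at `CC(=O)/[CH:6]=[N+:5](/C)[O-:8].C1CC([CH:4]=[CH2:1])C1>>CC(=O)[C@H:6]1[N:5](C)[O:8][C@H:4](C2CCC2)[CH2:1]1` and start with the bonds you have to make: C6-C1 forms and O8-C4 forms. What becomes of the double bonds on those atoms? C6-N5 drops to a single bond, and C1-C4 drops to a single bond, in the same step. The step drawn here, read from left to right, is a 1,3-dipolar cycloaddition of a nitrone to an alkene.

Now read the partners atom by atom. In the left-hand molecule, C6 carries the acetyl group and one hydrogen, N5 carries a methyl group and a formal positive charge, and O8 carries a formal negative charge. In the right-hand molecule, C4 carries the cyclobutyl ring and C1 is a methylene end. What do you get once both new bonds stand? You get a five-membered ring of C6, N5, O8, C4 and C1, with the acetyl group still on C6, the methyl group still on N5 and the cyclobutyl ring still on C4.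

Where do the structures of this path come from? The saddle point and the minima on both sides were optimised at B3LYP-D3(BJ)/def2-SVP, and every other level you meet here is a single point on those structures. At the saddle point the reacting atoms form a ring of five atoms; the shape is endo, with the cyclobutyl group as the reference, and s-trans at the carbonyl group on C6.

Two questions are open. How high is the barrier at each level? And how far does the number differ from one level to another?

What follows is electronic energy at B3LYP-D3(BJ)/def2-SVP in the gas phase, with each barrier counted from the separated molecules, wherever nothing else is named. The calculation gives a barrier of 7.8 kcal/mol in electronic energy above the separated molecules at B3LYP-D3(BJ)/def2-SVP in the gas phase. The step as drawn comes with a -29.3 kcal/mol reaction energy in electronic energy between the separate, relaxed molecules of the two sides at B3LYP-D3(BJ)/def2-SVP in the gas phase.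

Take M06-2X/6-31G(d) next. Here you read off a barrier of 8.7 kcal/mol in electronic energy above the separated molecules at M06-2X/6-31G(d)//B3LYP-D3(BJ)/def2-SVP in the gas phase. For the two sides of the step you find a -40.4 kcal/mol reaction energy in electronic energy between the separate, relaxed molecules of the two sides at M06-2X/6-31G(d)//B3LYP-D3(BJ)/def2-SVP in the gas phase. Going from B3LYP-D3(BJ)/def2-SVP to M06-2X/6-31G(d)//B3LYP-D3(BJ)/def2-SVP, in electronic energy in the gas phase, moves the barrier, counted from the separated molecules, by 0.9 kcal/mol: the two values count as about the same.

Two levels remain, and you take them one after the other. What does ωB97M-V/def2-TZVP say? The saddle point stands at a barrier of 12.2 kcal/mol in electronic energy above the separated molecules at ωB97M-V/def2-TZVP//B3LYP-D3(BJ)/def2-SVP in the gas phase. The step as a whole has a -35.1 kcal/mol reaction energy in electronic energy between the separate, relaxed molecules of the two sides at ωB97M-V/def2-TZVP//B3LYP-D3(BJ)/def2-SVP in the gas phase. Going from B3LYP-D3(BJ)/def2-SVP to ωB97M-V/def2-TZVP//B3LYP-D3(BJ)/def2-SVP, in electronic energy in the gas phase, raises the barrier, counted from the separated molecules, by 4.4 kcal/mol.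

And ωB97X-D/6-311+G(d,p)? There you have a barrier of 12.4 kcal/mol in electronic energy above the separated molecules at ωB97X-D/6-311+G(d,p)//B3LYP-D3(BJ)/def2-SVP in the gas phase. The two sides of the step are separated by a -33.0 kcal/mol reaction energy in electronic energy between the separate, relaxed molecules of the two sides at ωB97X-D/6-311+G(d,p)//B3LYP-D3(BJ)/def2-SVP in the gas phase. Going from B3LYP-D3(BJ)/def2-SVP to ωB97X-D/6-311+G(d,p)//B3LYP-D3(BJ)/def2-SVP, in electronic energy in the gas phase, raises the barrier, counted from the separated molecules, by 4.6 kcal/mol.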